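What sits on the reacting atoms? The step as drawn is `CO/[CH:8]=[CH:1]/[CH:2]=[CH2:4].CC[C:5]#[C:7]C(C)=O>>CC[C:5]1=[C:7](C(C)=O)[C@@H:8](OC)[CH:1]=[CH:2][CH2:4]1`. C8 bears a methoxy group, C5 an ethyl group and C7 an acetyl group, while C4 is a plain methylene end. C4-C5 and C8-C7 are the two bonds that form, and the product holds a six-membered ring. C1-C2 rises to a double bond, while C1-C8 and C2-C4 drop to single bonds. C5-C7 is triple in the alkyne and double in the product.

The step drawn here, read from left to right, is a Diels-Alder reaction with an alkyne as the dienophile.

Turning an acyl group about its bond to the alkyne carbon can give more than one saddle point, and only one of them is given here, so its barrier is not shown to be the lowest; in a check of twelve reactions of ester and ketone alkynes (b3lyp-d3bj with def2-svp, three starts each, one group turned) two or three were found, the next about as high as the lowest on ten.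

What height of barrier could anyone name from the structures alone? The forecaster reasoned that the methoxy group would feed electron density into the diene. It reasoned that the ketone would pull density off the alkyne. The forecaster thought that pairing C8 with C7 would place the largest orbital coefficients together, but it mistook the atoms: those coefficients lie on C4 and C5, which the step also joins. The forecaster expected an alkyne to be a less reactive dienophile than an alkene because its triple bond would have to distort more. It judged that the electronic match would largely compensate, and that the barrier would lie somewhat below that of an unactivated case. The forecaster reasoned that the reaction energy would rest on two pi bonds turning into two sigma bonds, and that the product would keep the new double bond conjugated with the ketone.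

Any number needs its terms fixed beforehand: unless something else is named, an energy here is an electronic energy at ωB97M-V/def2-TZVP on geometries from B3LYP-D3(BJ)/def2-SVP in the gas phase and a barrier is counted from the separated molecules. How high, then, is the saddle point? The calculation finds a barrier that comes to 18.0 kcal/mol in electronic energy above the separated molecules at ωB97M-V/def2-TZVP//B3LYP-D3(BJ)/def2-SVP in the gas phase. The blind forecast of 21.0 kcal/mol for the barrier in electronic energy above the separated molecules at ωB97M-V/def2-TZVP//B3LYP-D3(BJ)/def2-SVP in the gas phase proved 3.0 kcal/mol too high.

Is that bare electronic figure the one to carry forward? Once zero-point energy enters, the step shows a barrier that comes to 19.5 kcal/mol in electronic energy with zero-point energy above the separated molecules at ωB97M-V/def2-TZVP//B3LYP-D3(BJ)/def2-SVP in the gas phase. Enthalpy brings a barrier that comes to 18.8 kcal/mol in enthalpy above the separated molecules at ωB97M-V/def2-TZVP//B3LYP-D3(BJ)/def2-SVP in the gas phase. The free energy of activation is the free energy of the saddle point minus that of the starting molecules, at a stated temperature and standard state. For this step it appears as a barrier that comes to 34.1 kcal/mol in free energy (harmonic, 1 atm) above the separated molecules at ωB97M-V/def2-TZVP//B3LYP-D3(BJ)/def2-SVP in the gas phase. Does the handling of soft vibrations matter? Their treatment yields a barrier that comes to 34.1 kcal/mol in free energy (low modes after Grimme, 1 atm) above the separated molecules at ωB97M-V/def2-TZVP//B3LYP-D3(BJ)/def2-SVP in the gas phase. And the standard state? A change of it gives a barrier that comes to 32.2 kcal/mol in free energy (harmonic, 1 M) above the separated molecules at ωB97M-V/def2-TZVP//B3LYP-D3(BJ)/def2-SVP in the gas phase. Both changes at once give a barrier that comes to 32.2 kcal/mol in free energy (low modes after Grimme, 1 M) above the separated molecules at ωB97M-V/def2-TZVP//B3LYP-D3(BJ)/def2-SVP in the gas phase.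

How much rests on the choice of functional and basis set? On the geometries optimised at B3LYP-D3(BJ)/def2-SVP, the saddle point's and those of the minima on both sides, the barrier in electronic energy above the separated molecules in the gas phase comes to 10.7 kcal/mol at B3LYP-D3(BJ)/def2-SVP, 21.2 kcal/mol at B3LYP/6-31G(d), 15.9 kcal/mol at M06-2X/6-311+G(d,p), 12.5 kcal/mol at PBE0-D3(BJ)/def2-TZVP and 18.0 kcal/mol at ωB97M-V/def2-TZVP. Each of these can be set against the level that supplied the geometries. First, going from B3LYP-D3(BJ)/def2-SVP to B3LYP/6-31G(d)//B3LYP-D3(BJ)/def2-SVP, in electronic energy in the gas phase, raises the barrier, counted from the separated molecules, by 10.5 kcal/mol. Next, going from B3LYP-D3(BJ)/def2-SVP to M06-2X/6-311+G(d,p)//B3LYP-D3(BJ)/def2-SVP, in electronic energy in the gas phase, raises the barrier, counted from the separated molecules, by 5.2 kcal/mol. Then, going from B3LYP-D3(BJ)/def2-SVP to PBE0-D3(BJ)/def2-TZVP//B3LYP-D3(BJ)/def2-SVP, in electronic energy in the gas phase, raises the barrier, counted from the separated molecules, by 1.8 kcal/mol.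

What does a continuum medium do to the barrier? Two solvents with two models each give four answers. To begin, going from the gas phase to a conductor-like polarizable continuum model of acetonitrile at B3LYP-D3(BJ)/def2-SVP, in electronic energy, raises the barrier, counted from the separated molecules, by 1.2 kcal/mol. Beside it, going from the gas phase to the SMD (solvation model based on density) continuum model of acetonitrile at B3LYP-D3(BJ)/def2-SVP, in electronic energy, raises the barrier, counted from the separated molecules, by 1.7 kcal/mol. In the other solvent, going from the gas phase to a conductor-like polarizable continuum model of toluene at B3LYP-D3(BJ)/def2-SVP, in electronic energy, moves the barrier, counted from the separated molecules, by 0.8 kcal/mol: the two values count as about the same. Finally, going from the gas phase to the SMD (solvation model based on density) continuum model of toluene at B3LYP-D3(BJ)/def2-SVP, in electronic energy, raises the barrier, counted from the separated molecules, by 1.7 kcal/mol.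

Where does the step lead? The path ends with a reaction energy that comes to -52.5 kcal/mol in electronic energy between the minima at the two ends of the path at ωB97M-V/def2-TZVP//B3LYP-D3(BJ)/def2-SVP in the gas phase. The geometry's own level gives a reaction energy that comes to -52.1 kcal/mol in electronic energy between the minima at the two ends of the path at B3LYP-D3(BJ)/def2-SVP in the gas phase. A second count gives a reaction energy that comes to -56.8 kcal/mol in electronic energy between the separate, relaxed molecules of the two sides at ωB97M-V/def2-TZVP//B3LYP-D3(BJ)/def2-SVP in the gas phase. The blind forecast of -45.0 kcal/mol for the reaction energy in electronic energy between the separate, relaxed molecules of the two sides at ωB97M-V/def2-TZVP//B3LYP-D3(BJ)/def2-SVP in the gas phase proved 11.8 kcal/mol too high.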